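Which bonds have to be made and broken in `[CH:3]#[N+:8][CH2-:5].c1ccc(C[CH:7]=[CH2:2])cc1>>c1ccc(C[C@@H:7]2[CH2:5][N:8]=[CH:3][CH2:2]2)cc1`?

As drawn, from left to right, this step is a 1,3-dipolar cycloaddition of a nitrile ylide to an alkene.

Two bonds have to be made, C3-C2 and C5-C7, and none breaks outright. The ylide `[CH:3]#[N+:8][CH2-:5]` offers both of its end carbons. C3 carries one hydrogen and is triply bonded to N8. C5 is a methylene carbon with a formal negative charge, bonded to N8, which has a formal positive charge. The alkene `[CH2:2]=[CH:7]Cc1ccccc1` offers C2, its terminal methylene carbon, and C7, which carries one hydrogen and the benzyl group. C2-C7 drops to a single bond. The ring of the product `[CH:3]1=[N:8][CH2:5][C@@H:7](Cc2ccccc2)[CH2:2]1` has five members: C7, C5, N8, C3 and C2. The carbon-nitrogen triple bond of the ylide is drawn double in that ring, between N8 and C3, and the product carries no formal charge. C7 is a stereocentre there, with hydrogen, the benzyl group, C5 and C2 around it, and it is drawn with one configuration.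

Barriers are told in electronic energy, at B3LYP-D3(BJ)/def2-SVP; the geometries are those optimised in the gas phase, and a solvent model enters by single-point energies on them; barriers are heights above the separated molecules. This step's barrier stands at 5.8 kcal/mol in the gas phase and at 7.0 kcal/mol in a conductor-like polarizable continuum model of toluene, and the shift is +1.2 kcal/mol. In the class as counted, 166 steps, the median of the shifts is +1.0 kcal/mol, and +0.5 kcal/mol to +1.5 kcal/mol is the span of eight in ten; this step, itself counted, lies within that span. As for a further step of this class, the estimate of the barrier in the conductor-like model of toluene is the value in the gas phase plus 1.0 kcal/mol; that estimate has a margin of 0.5 kcal/mol, the span's greatest distance from the median; that margin is on the change of medium alone. With this step's own numbers the rule reads 5.8 kcal/mol plus 1.0 kcal/mol, or 6.8 kcal/mol; in the conductor-like model of toluene the calculation finds 7.0 kcal/mol; the two lie 0.2 kcal/mol apart, inside the margin; the barrier in the gas phase, left as it is, lies 1.2 kcal/mol from the value computed in the conductor-like model of toluene.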